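`c1ccc([C:5]([CH:3]=[C:9]=[O:7])=[O:6])cc1.FC(F)(F)[C:4]#[CH:10]>>FC(F)(F)[c:4]1[c:9](=[O:7])[cH:3][c:5](-c2ccccc2)[o:6][cH:10]1`

`c1ccc([C:5]([CH:3]=[C:9]=[O:7])=[O:6])cc1.C[C:4]#[CH:10]>>C[c:4]1[c:9](=[O:7])[cH:3][c:5](-c2ccccc2)[o:6][cH:10]1`

Taken from left to right as drawn, the one reaction is a [4+2] cycloaddition of an alpha-oxoketene with an alkyne to a 4H-pyran-4-one and so is the other.

The trifluoromethyl member and the methyl member differ in one group: the group on C4 is trifluoromethyl in the one and methyl in the other. Each left-hand side holds two molecules. The alpha-oxoketene is common to both reactions: C5 carries the phenyl ring, has O6 as its ketone oxygen and is joined to C3, and C3 is double-bonded to C9, which is double-bonded to O7. The partner is an alkyne with C4 triple-bonded to C10, and C10 bears a hydrogen. Each right-hand side is a single molecule built on a six-membered ring of five carbons and one oxygen. Two new bonds appear on the right, O6-C10 and C9-C4, and the ring runs C4, C9, C3, C5, O6, C10 and back to C4. No bond between two atoms is gone outright. C5-C3 rises to a double bond. O6-C5 drops to a single bond, and so does C3-C9. C10-C4 drops to a double bond. On the left, the changed group is attached to C4, the alkyne carbon without a hydrogen. On the right it is attached to C4 as well, now a ring atom bonded to C9 and C10. The group therefore sits directly on an atom of the new bond C9-C4, and one atom away from C10, an end of the new bond O6-C10.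

Reactants and products keep their gas-phase structures, and the solvent model is applied to these in a single-point calculation; two reaction energies within 1.0 kcal/mol of each other are too close to call; otherwise the more negative one is named as the lower; the reaction energies compared are electronic ones, from the single level B3LYP-D3(BJ)/def2-SVP; for both members the reaction energy is taken between the separate, relaxed molecules of the two sides, right-hand side less left-hand side.

The trifluoromethyl member's reaction energy in the gas phase amounts to -68.0 kcal/mol, the methyl member's to -62.6 kcal/mol, so that the trifluoromethyl member lies 5.4 kcal/mol lower.

In a conductor-like polarizable continuum model of acetonitrile the trifluoromethyl member shows a reaction energy of -68.2 kcal/mol, the methyl member one of -61.2 kcal/mol; the trifluoromethyl member's reaction energy is the lower of the two, by 7.0 kcal/mol.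

The difference, the methyl member's reaction energy less the trifluoromethyl member's, is itself a reaction energy: that of a formal exchange, the methyl member's reaction run forwards and the trifluoromethyl member's run backwards.

From the gas phase to the conductor-like model of acetonitrile, -0.2 kcal/mol is the shift of the trifluoromethyl member's reaction energy and +1.4 kcal/mol that of the methyl member's; with its sign, the difference is +5.4 kcal/mol before and +7.0 kcal/mol after the change, 1.6 kcal/mol apart.

In this class, where 333 pairs of 229 reactions are counted, the median sizes are 0.9 kcal/mol for the shift of a reaction energy and 0.4 kcal/mol for the change of a difference; in eight pairs out of ten the change stays at 1.1 kcal/mol or less; a lower member is named in the gas phase in 217 pairs; in the conductor-like model of acetonitrile that member stays lower in 196, gives way in 1, and the call is too close in 20; this pair is part of that count.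

For a pair of the class that was not counted, take the difference as it stands in the gas phase and use that value in the conductor-like model of acetonitrile: eight pairs out of ten stay within 1.1 kcal/mol; in 196 of the 217 ranked pairs the lower member stays the same; for a single reaction energy the median shift is 0.9 kcal/mol, two times the difference's 0.4 kcal/mol or more; whether the continuum model is right in itself, these counts do not say.

This pair: a change of 1.6 kcal/mol in the difference, outside the 1.1 kcal/mol that covers eight pairs in ten; and the trifluoromethyl member keeps the lower reaction energy from the gas phase to the conductor-like model of acetonitrile.

How often such an estimate holds was counted on some computed cases of the class; for further cases it may hold less often.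

With the geometries unchanged, a better level, ωB97M-V/def2-TZVP, gives gas-phase reaction energies of -60.8 kcal/mol for the trifluoromethyl member and -55.5 kcal/mol for the methyl member.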